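The ring in which the bonds change has six atoms, and it can be read off the labelled reaction `C1CO[B:7]([CH2:5][C:4]#[CH:8])O1.Fc1cc(F)cc([CH:9]=[O:1])c1>>Fc1cc(F)cc([C@H:9]([CH:8]=[C:4]=[CH2:5])[O:1][B:7]2OCCO2)c1`. Going round it, the atoms are B7, C5, C4, C8, C9 and O1, and the last of these closes back onto B7.

What do the two reactants bring to that ring? In the first, B7 is part of a five-membered ring with two oxygens and carries C5; C5 is bonded to C4, and C4 is triple-bonded to C8. In the second, C9 is double-bonded to O1 and attached to an aryl ring with two fluorines.

Which bonds must change? C8-C9 forms and B7-O1 forms, while C5-B7 breaks. Around the ring, C4-C5 rises to a double bond, C8-C4 is drawn double in the product, and O1-C9 drops to a single bond. As drawn, from left to right, this step is a propargylboration of an aldehyde, in which the far end of the triple bond takes the carbonyl carbon over a ring of six.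

How high is the barrier to all this, and from where is it counted? Unless the sentence names something else, read every energy as electronic energy at ωB97M-V/def2-TZVP on geometries from B3LYP-D3(BJ)/def2-SVP in the gas phase and every barrier as measured from the separated molecules. To reach the saddle point, the step has to cross an 11.6 kcal/mol barrier at ωB97M-V/def2-TZVP//B3LYP-D3(BJ)/def2-SVP in the gas phase, in electronic energy, above the separated molecules.

Where else can the count begin? The two partners also form a complex, and the climb to the same saddle point from there comes out as a 19.0 kcal/mol barrier at ωB97M-V/def2-TZVP//B3LYP-D3(BJ)/def2-SVP in the gas phase, in electronic energy, above the complex of the two partners.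

How far apart do the two zeros lie? Counted from the complex of the two partners the barrier in electronic energy at B3LYP-D3(BJ)/def2-SVP in the gas phase is 10.4 kcal/mol higher than counted from the separated molecules. The depth of the complex is no sharp number here: in a double-zeta basis close partners borrow each other's basis functions, and that lowers both the complex and the transition state by a few kcal/mol against the separated molecules.

What becomes of the number when the structures are kept and only the level changes? Keeping the structures of the saddle point and of the minima on both sides as B3LYP-D3(BJ)/def2-SVP gave them, the barrier in electronic energy above the separated molecules in the gas phase is 4.9 kcal/mol at B3LYP-D3(BJ)/def2-SVP, 14.0 kcal/mol at B3LYP/6-31G(d), 6.5 kcal/mol at PBE0-D3(BJ)/def2-TZVP, 14.0 kcal/mol at ωB97X-D/def2-TZVP and 11.6 kcal/mol at ωB97M-V/def2-TZVP.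

What does each change of level do on its own? In the first comparison, in electronic energy in the gas phase, the change from B3LYP-D3(BJ)/def2-SVP to B3LYP/6-31G(d)//B3LYP-D3(BJ)/def2-SVP raises the barrier, counted from the separated molecules, by 9.1 kcal/mol. In the second, in electronic energy in the gas phase, the change from B3LYP-D3(BJ)/def2-SVP to PBE0-D3(BJ)/def2-TZVP//B3LYP-D3(BJ)/def2-SVP raises the barrier, counted from the separated molecules, by 1.6 kcal/mol. In the third, in electronic energy in the gas phase, the change from B3LYP-D3(BJ)/def2-SVP to ωB97X-D/def2-TZVP//B3LYP-D3(BJ)/def2-SVP raises the barrier, counted from the separated molecules, by 9.1 kcal/mol.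

Where does the step lead? It ends at `[CH2:5]=[C:4]=[CH:8][C@H:9]([O:1][B:7]1OCCO1)c1cc(F)cc(F)c1`, in which C9 carries O1 and C8, and O1 is bound to B7. The step shows a -31.1 kcal/mol reaction energy at B3LYP-D3(BJ)/def2-SVP in the gas phase, in electronic energy, between the minima at the two ends of the path. The step has a -31.0 kcal/mol reaction energy at ωB97M-V/def2-TZVP//B3LYP-D3(BJ)/def2-SVP in the gas phase, in electronic energy, between the minima at the two ends of the path.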